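What has to happen to the bonds in `C[N+:9](C)([O-:3])[CH2:6][C:1]#[C:5]c1ccc(F)cc1>>C[N:9](C)[O:3][C:5](c1ccc(F)cc1)=[C:1]=[CH2:6]`, and what does each atom look like on either side?

C5-O3 has to form and C6-N9 has to break. The step drawn here, read from left to right, is a [2,3] shift of propargylamine N-oxides to O-allenyl hydroxylamines.

Start on the left. N9 carries a formal positive charge and has four partners: two methyl groups, O3 and the methylene carbon C6. O3 is bonded to N9 alone and carries a formal negative charge. C6 links N9 to C1, and C1 is joined to C5 by a triple bond. C5 bears a benzene ring with a fluorine para to the point of attachment.

On the right stands `[CH2:6]=[C:1]=[C:5]([O:3][N:9](C)C)c1ccc(F)cc1`, with no formal charges. N9 is a neutral nitrogen with three single bonds, and O3 is an oxygen bridging N9 and C5. C5 carries O3 and the fluorophenyl ring at one end of a chain of three carbons. C1-C6 rises to a double bond, and C5-C1 is a double bond where the reactant has a triple bond. C1 stands in the middle of the chain with two double bonds, and C6 ends it as a terminal methylene group.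

Every structure stays as optimised in the gas phase; a solvent model changes the energy alone; every barrier is taken from the reactant at its lowest located minimum; the level is B3LYP-D3(BJ)/def2-SVP throughout, and the kind of energy is electronic. This step has a barrier of 17.2 kcal/mol in a conductor-like polarizable continuum model of acetonitrile and one of 15.6 kcal/mol in the SMD (solvation model based on density) continuum model of acetonitrile, a shift of -1.6 kcal/mol with the change of model. Across the 36 steps counted in this class, the median shift of the barrier is -1.1 kcal/mol; eight of ten lie between -1.7 kcal/mol and -0.8 kcal/mol; this step belongs to those counted and lies within that span. If a further step of this class is in question, the barrier in the SMD model of acetonitrile is estimated as the one in the conductor-like model of acetonitrile less 1.1 kcal/mol; the margin that goes with the estimate is 0.6 kcal/mol (so far does the span reach from its median); the margin speaks of the shift alone and leaves open whether either model is right; more than half of the median shift is margin here (0.6 kcal/mol of 1.1 kcal/mol): the direction carries to a further step, the size much less so. On the present step 17.2 kcal/mol less 1.1 kcal/mol comes out at 16.1 kcal/mol; the calculation in the SMD model of acetonitrile gives 15.6 kcal/mol, a distance of 0.5 kcal/mol, inside the margin; the barrier in the conductor-like model of acetonitrile, left as it is, lies 1.6 kcal/mol from the value computed in the SMD model of acetonitrile. On the same geometries the more reliable ωB97M-V/def2-TZVP puts this step's gas-phase barrier 9.9 kcal/mol higher than B3LYP-D3(BJ)/def2-SVP does.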